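Question: for the fragmentation `C[N:6]([CH3:4])[CH2:5][CH:8]=[O:2]>>C[N:6]=[CH2:4].[OH:2][CH:8]=[CH2:5]`, how does the computed barrier of this one saddle point differ among the levels applied to it?

Answer. Start with the bonds. In `C[N:6]([CH3:4])[CH2:5][CH:8]=[O:2]` the nitrogen N6 carries a methyl group that holds H4 on C4, and a methylene carbon C5 that leads on to the aldehyde carbon C8 and its oxygen O2. O2-H4 forms. C4-H4 breaks and N6-C5 breaks. Among the remaining bonds, N6-C4 rises to a double bond, C5-C8 rises to a double bond, and C8-O2 drops to a single bond. What leaves is the imine `[CH2:4]=[N:6]C` and the enol `[CH2:5]=[CH:8][OH:2]`. At the saddle point the reacting atoms O2, H4, C4, N6, C5 and C8 form a ring of six atoms, through which the hydrogen passes from carbon to oxygen while the molecule parts into two.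

The structures alone say which bonds change; they give no height. The saddle point and the minima on both sides of it were optimised at B3LYP-D3(BJ)/def2-SVP in the gas phase, and every other level is a single point on those geometries. Two things are then open. How high does the saddle point lie above the reactant minimum at each level? What does the step cost from one end of the path to the other?

A word on convention comes before any energy: unless something else is named, an energy here is an electronic energy at B3LYP-D3(BJ)/def2-SVP in the gas phase, and a barrier is counted from the minimum at the reactant end of the path.

Now the barriers, one level after another. In answer to the question on height, on the geometries optimised at B3LYP-D3(BJ)/def2-SVP, the saddle point's and those of the minima on both sides, the barrier in electronic energy above the minimum at the reactant end of the path in the gas phase comes to 55.6 kcal/mol at B3LYP-D3(BJ)/def2-SVP, 59.1 kcal/mol at M06-2X/def2-TZVP and 61.0 kcal/mol at ωB97M-V/def2-TZVP.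

The reaction energies are a separate matter. At the geometry's own level the two fragments are reached with a 13.6 kcal/mol reaction energy in electronic energy between the minima at the two ends of the path at B3LYP-D3(BJ)/def2-SVP in the gas phase. The next level has a 13.6 kcal/mol reaction energy in electronic energy between the minima at the two ends of the path at M06-2X/def2-TZVP//B3LYP-D3(BJ)/def2-SVP in the gas phase. The remaining level yields a 13.9 kcal/mol reaction energy in electronic energy between the minima at the two ends of the path at ωB97M-V/def2-TZVP//B3LYP-D3(BJ)/def2-SVP in the gas phase.

There remain the shifts of the barrier against the geometry's own level, in the same order of levels. As computed, in electronic energy in the gas phase, the change from B3LYP-D3(BJ)/def2-SVP to M06-2X/def2-TZVP//B3LYP-D3(BJ)/def2-SVP raises the barrier, counted from the minimum at the reactant end of the path, by 3.4 kcal/mol. For the other single point, in electronic energy in the gas phase, the change from B3LYP-D3(BJ)/def2-SVP to ωB97M-V/def2-TZVP//B3LYP-D3(BJ)/def2-SVP raises the barrier, counted from the minimum at the reactant end of the path, by 5.4 kcal/mol.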